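Which groups sit on or next to the reacting atoms? The reaction as drawn is `Fc1ccc(/[CH:3]=[CH:2]/[CH2:4][O:7][CH:8]=[CH2:9])cc1>>Fc1ccc([C@H:3]([CH2:9][CH:8]=[O:7])[CH:2]=[CH2:4])cc1`. On the left, C3 carries one hydrogen and a phenyl ring with fluorine at the para position, and a double bond joins C3 to C2. C2 is bonded to the methylene carbon C4, and C4 is bonded to the ether oxygen O7. The other side of O7 holds a vinyl group: C8 is bonded to the oxygen, and C9 is its methylene end. The reactant is an allyl vinyl ether, and the fluorinated ring on C3 is the only substituent on the chain of six atoms from C3 to C9.

What has to change between left and right? C3 and C9 stand apart on the left and are bonded on the right: C9-C3 forms. O7 is bonded to C4 on the left and has lost that partner on the right: O7-C4 breaks. Four other bonds change order. C8-O7 rises to a double bond, and C4-C2 rises to a double bond. C9-C8 drops to a single bond, and C2-C3 drops to a single bond.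

What does the product look like? It is `[CH2:4]=[CH:2][C@@H:3]([CH2:9][CH:8]=[O:7])c1ccc(F)cc1`. C3 now bears four different groups: hydrogen, the fluorinated ring, a vinyl group made of C2 and C4, and the methylene carbon C9. C9 is bonded to the aldehyde carbon C8, and the ether oxygen has become the aldehyde oxygen. No bond of the phenyl ring changes, and the fluorine stays in place.

What shape does the step take at its saddle point? At the transition state the reacting atoms C3, C2, C4, O7, C8 and C9 form a ring of six atoms, and that ring is a boat.

How high is the barrier? Energies are electronic, at B3LYP-D3(BJ)/def2-SVP; the barrier is counted from the minimum at the reactant end of the path; each number in a solvent rests on single points at the gas-phase geometries and is set against the gas phase; 0.5 kcal/mol or less counts as about the same. For this rearrangement the calculation gives a barrier of 30.4 kcal/mol in the gas phase. Acetonitrile lowers the barrier by 1.6 kcal/mol in the conductor-like model and lowers it by 1.1 kcal/mol in SMD. Toluene lowers the barrier by 0.8 kcal/mol in the conductor-like model and lowers it by 0.6 kcal/mol in SMD. Of the two solvents in the conductor-like model, acetonitrile gives the lower barrier, by 0.8 kcal/mol.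

Which atoms does the step touch? By charge is meant the IAO charge. The labelled atoms are the chain atoms C3, C2, C4, O7, C8 and C9 as drawn: at them C9-C3 forms, O7-C4 breaks, C8-O7 and C4-C2 rise to double bonds, and C9-C8 and C2-C3 drop to single bonds. At the transition state the labelled atoms bear 0.19 e more charge, signs aside, than at the reactant end of the path. Take 100 steps computed alike whose labelled atoms bear over 0.10 e more charge, signs aside, at the transition state: acetonitrile in the conductor-like model lowers the barrier in 64 of them, leaves it about the same in 20 and raises it in 16; this step is among the 64 with the lower barrier; in SMD acetonitrile lowers this step's barrier.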